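`Cl[C:2]#[N+:9][N-:1]c1ccccc1.CS[C:3]#[CH:8]`

One group separates the two reactions, and it stands on C3: a methylthio group in one member, a hydroxymethyl group in the other. The methylthio member is drawn as `Cl[C:2]#[N+:9][N-:1]c1ccccc1.CS[C:3]#[CH:8]>>CS[c:3]1[n:1](-c2ccccc2)[n:9][c:2](Cl)[cH:8]1`. The hydroxymethyl member starts from the same `ClC#[N+][N-]c1ccccc1` and carries `C#CCO` as its second partner, where the methylthio member has `C#CSC`.

Where does that group sit relative to the reacting atoms? C3 is one end of the triple bond, and it gains a bond: N1-C3 forms, and C2-C8 forms in the same step, closing a five-membered ring. The group stands directly on a reacting atom.

What does this one change do to the barrier, to the transition state and to the end of the step? The barrier comes first. Here the level is ωB97M-V/def2-TZVP//B3LYP-D3(BJ)/def2-SVP in the gas phase, energies are told in electronic energy and a barrier is measured from the separated molecules, save where something else is named. Going from the hydroxymethyl member to the methylthio member raises the barrier in electronic energy above the separated molecules at ωB97M-V/def2-TZVP//B3LYP-D3(BJ)/def2-SVP in the gas phase by 2.4 kcal/mol, from 1.0 kcal/mol to 3.4 kcal/mol.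

How far have the two forming bonds come at each transition state? N1-C3 is the bond at the changed atom, and C2-C8 is the bond at the other end of the triple bond. The bond orders are of Wiberg's kind, in the IAO basis and the charges are IAO charges, at B3LYP-D3(BJ)/def2-SVP. The transition state is early in both members, and the two members are about the same in the mean share of their change in bond order that the two forming bonds have made and the synchronicity, all at the transition state.

What differs at the reacting atoms? Begin at C3, the atom that bears the group. The charge on C3 at the transition state of the methylthio member, -0.20 e, is more negative than that at the transition state of the hydroxymethyl member, -0.02 e. N1, its partner in the forming bond, shows a charge of -0.17 e on N1 at the transition state of the methylthio member and a charge of -0.19 e on N1 at the transition state of the hydroxymethyl member. The other forming bond joins C8 and C2. The charge on C8 at the transition state of the hydroxymethyl member, -0.22 e, is more positive than that at the transition state of the methylthio member, -0.25 e, and the charge on C2 at the transition state of the hydroxymethyl member, -0.03 e, is more positive than that at the transition state of the methylthio member, -0.06 e.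

Where does each member end? The methylthio member ends in the five-membered ring of `CSc1cc(Cl)nn1-c1ccccc1`, the hydroxymethyl member in that of `OCc1cc(Cl)nn1-c1ccccc1`. The reaction energy in electronic energy between the separate, relaxed molecules of the two sides at ωB97M-V/def2-TZVP//B3LYP-D3(BJ)/def2-SVP in the gas phase for the methylthio member, -115.9 kcal/mol, is higher than that for the hydroxymethyl member, -118.6 kcal/mol.

And the barrier from the method that supplied the geometries? The barrier in electronic energy above the separated molecules at B3LYP-D3(BJ)/def2-SVP in the gas phase for the methylthio member, -0.9 kcal/mol, is higher than that for the hydroxymethyl member, -6.6 kcal/mol.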